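The bonds that have to be made and broken can be read from the reaction as drawn, `COC[C@H:1]1[CH2:3][C:6](c2ccccc2)=[N:2]1>>COC/[CH:1]=[N:2]\[C:6](c1ccccc1)=[CH2:3]`. One sigma bond, C3-C1, breaks. No new bond forms between atoms that were apart. The reactant is a four-membered ring of C1, C3, C6 and N2, with a phenyl group on C6 and a methoxymethyl group on C1. Once C3-C1 is gone, the ring is open and the chain runs C1, N2, C6, C3. C6-N2 drops to a single bond. N2-C1 rises to a double bond, and C3-C6 rises to a double bond, which leaves a methylene end at C3. C1 is a stereocentre in the reactant and is no stereocentre in the product.

As drawn, from left to right, this step is a four-electron ring opening of a 1-azetine.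

Two questions stand open. How high is the barrier to this reorganisation, and what does the step cost or release between its two sides? A third concerns the number itself: how far does it differ from level to level? The saddle point and the minima on both sides were optimised at B3LYP-D3(BJ)/def2-SVP, and every other level below is a single point on those structures.

The level is B3LYP-D3(BJ)/def2-SVP in the gas phase and the energies are given in electronic energy, unless something else is named; a barrier is counted from the reactant at its lowest located minimum. The calculation places the step at a barrier of 38.0 kcal/mol in electronic energy above the reactant at its lowest located minimum at B3LYP-D3(BJ)/def2-SVP in the gas phase. Between its two sides stands a -0.3 kcal/mol reaction energy in electronic energy between the separate, relaxed molecules of the two sides at B3LYP-D3(BJ)/def2-SVP in the gas phase.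

A second level sets the step at a barrier of 39.5 kcal/mol in electronic energy above the reactant at its lowest located minimum at B3LYP/def2-SVP//B3LYP-D3(BJ)/def2-SVP in the gas phase. Its two sides are separated by a 1.4 kcal/mol reaction energy in electronic energy between the separate, relaxed molecules of the two sides at B3LYP/def2-SVP//B3LYP-D3(BJ)/def2-SVP in the gas phase. At B3LYP-D3(BJ)/def2-SVP, in electronic energy, the D3(BJ) dispersion term lowers the barrier, counted from the reactant at its lowest located minimum, by 1.5 kcal/mol.

For this saddle point a third level gives a barrier of 41.4 kcal/mol in electronic energy above the reactant at its lowest located minimum at ωB97M-V/def2-TZVP//B3LYP-D3(BJ)/def2-SVP in the gas phase. The two sides of the step are separated by a 3.4 kcal/mol reaction energy in electronic energy between the separate, relaxed molecules of the two sides at ωB97M-V/def2-TZVP//B3LYP-D3(BJ)/def2-SVP in the gas phase. Set against B3LYP-D3(BJ)/def2-SVP, ωB97M-V/def2-TZVP//B3LYP-D3(BJ)/def2-SVP raises the barrier, counted from the reactant at its lowest located minimum, by 3.5 kcal/mol, both in electronic energy in the gas phase.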